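`COc1cc2c([CH2:6][C@@H:5]3[CH2:3][C@H:1]([CH3:2])[CH2:8][CH2:4][CH2:7]3)c(C(=O)Nc3nn[nH]n3)sc2cc1C`

The part that moves is the six-membered carbon ring C5-C7-C4-C8-C1-C3, which carries the methyl carbon C2 on C1 and, on C5, the methylene C6 leading to a benzothiophene with methoxy, methyl and tetrazolyl amide groups: `COc1cc2c([CH2:6][C@@H:5]3[CH2:3][C@H:1]([CH3:2])[CH2:8][CH2:4][CH2:7]3)c(C(=O)Nc3nn[nH]n3)sc2cc1C`. No bond forms or breaks: this is a cyclohexane ring passing out of its chair. The chair is the one in which C6 on C5 is equatorial and C2 on C1 is equatorial. The source of energies and geometries is OrbMol v2, which is a neural network potential.

The forecaster read the ring as a cis-disubstituted cyclohexane whose methyl and methylene groups both sat equatorial in the starting chair, free of axial crowding, and took the energetics of unsubstituted cyclohexane as the baseline. Leaving the chair was thought to force torsions toward eclipsing at one end of the ring, and each branched carbon, C1 and C5, was judged to add a little cost if it lay in that segment, lifting the barrier just above the parent value. The twist-boat was pictured as keeping both groups roughly pseudo-equatorial or isoclinal, although their relationship across C3 kept them from both being ideally placed, which added a little to the end energy. A minor flagpole contact was also allowed for. The benzothiophene unit beyond C6 was treated as a spectator free to rotate away, its faint dispersion contact with ring hydrogens largely cancelling between start and end. The amide and tetrazole were considered too remote from the ring to change. The forecast settled on a barrier a little above the parent value and an end state at about the parent's level.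

The ring starts as a chair and finishes as a twist-boat. The total pucker of the ring moves from 0.57 Å through 0.58 Å at the saddle point to 0.79 Å. Barriers count from the starting minimum, as gas-phase electronic energy, where nothing else is named. The path crosses a saddle point 11.6 kcal/mol above the start in electronic energy. The path was followed from a single starting conformer. For the barrier in electronic energy the guess came to 11.0 kcal/mol, 0.6 kcal/mol too low. Counted from the start, the final form is 6.1 kcal/mol higher in electronic energy. The guess of 6.2 kcal/mol for end minus start in electronic energy lay 0.1 kcal/mol too high. The calculation also gives a barrier of 5.5 kcal/mol in electronic energy for the way back. Thermal corrections yield 11.2 kcal/mol as the free energy of activation at 298 K (low modes after Grimme). The potential stands in for ωB97M-V in def2-TZVPD. In free energy at 298 K the end lies at 6.2 kcal/mol against the start. This is the first leg of a ring inversion; the way on to the other chair was not computed.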